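Let's begin with the ring of atoms in which the bonds change, and you can read it off this reaction: `C/[CH:3]=[CH:4]\[CH:1]=[CH2:9].CN(C)C(=O)[C:2]#[CH:5]>>CN(C)C(=O)[C:2]1=[CH:5][C@H:3](C)[CH:4]=[CH:1][CH2:9]1`. At the saddle point the reacting atoms form a ring of six atoms: C9, C1, C4, C3, C5 and C2.

Where do those atoms sit in the drawn molecules? Four of them are the carbon chain of the left-hand molecule, with the methyl group on C3 and the methylene end at C9. The other two are the alkyne carbons of the second molecule, with the dimethylamide group on C2 and a hydrogen on C5.

What has to change? Two bonds form, C9-C2 and C3-C5, and they close the six-membered ring of the product. C1-C4 rises to a double bond. C9-C1 drops to a single bond, and C4-C3 drops to a single bond. C2-C5 is drawn triple on the left and double on the right.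

As drawn, from left to right, this step is a Diels-Alder reaction with an alkyne as the dienophile. Turning an acyl group about its bond to the alkyne carbon can give more than one saddle point, and only one of them is given here, so its barrier is not shown to be the lowest; a check of eight reactions of amide, aldehyde, trifluoromethyl ketone and diester alkynes (b3lyp-d3bj with def2-svp, up to five starts each) found two to four, the two lowest about the same in height on six, close on two.

The saddle point and the minima on both sides were optimised at B3LYP-D3(BJ)/def2-SVP. Every other level you meet today is a single point on those geometries. How high is the barrier, what does the reaction energy come to, and how far do these numbers differ from level to level?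

Start where the geometries were found. Here the level is B3LYP-D3(BJ)/def2-SVP in the gas phase, energies are told in electronic energy and a barrier is measured from the separated molecules, save where something else is named. The calculation gives a barrier of 17.7 kcal/mol in electronic energy above the separated molecules at B3LYP-D3(BJ)/def2-SVP in the gas phase. For the step as a whole you get a -65.4 kcal/mol reaction energy in electronic energy between the separate, relaxed molecules of the two sides at B3LYP-D3(BJ)/def2-SVP in the gas phase.

Now keep those structures and turn to B3LYP/6-31G(d). What do you read there? You find a barrier of 26.7 kcal/mol in electronic energy above the separated molecules at B3LYP/6-31G(d)//B3LYP-D3(BJ)/def2-SVP in the gas phase. Beside it stands a -57.6 kcal/mol reaction energy in electronic energy between the separate, relaxed molecules of the two sides at B3LYP/6-31G(d)//B3LYP-D3(BJ)/def2-SVP in the gas phase. Going from B3LYP-D3(BJ)/def2-SVP to B3LYP/6-31G(d)//B3LYP-D3(BJ)/def2-SVP, in electronic energy in the gas phase, raises the barrier, counted from the separated molecules, by 9.0 kcal/mol.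

The next name comes with two basis sets: take M06-2X/6-31G(d), then M06-2X/6-311+G(d,p). The first of the pair shows a barrier of 20.9 kcal/mol in electronic energy above the separated molecules at M06-2X/6-31G(d)//B3LYP-D3(BJ)/def2-SVP in the gas phase. The step as a whole comes to a -68.4 kcal/mol reaction energy in electronic energy between the separate, relaxed molecules of the two sides at M06-2X/6-31G(d)//B3LYP-D3(BJ)/def2-SVP in the gas phase. Going from B3LYP-D3(BJ)/def2-SVP to M06-2X/6-31G(d)//B3LYP-D3(BJ)/def2-SVP, in electronic energy in the gas phase, raises the barrier, counted from the separated molecules, by 3.2 kcal/mol.

And the second of the pair? It shows a barrier of 22.3 kcal/mol in electronic energy above the separated molecules at M06-2X/6-311+G(d,p)//B3LYP-D3(BJ)/def2-SVP in the gas phase. Next to that you write down a -63.1 kcal/mol reaction energy in electronic energy between the separate, relaxed molecules of the two sides at M06-2X/6-311+G(d,p)//B3LYP-D3(BJ)/def2-SVP in the gas phase. Going from B3LYP-D3(BJ)/def2-SVP to M06-2X/6-311+G(d,p)//B3LYP-D3(BJ)/def2-SVP, in electronic energy in the gas phase, raises the barrier, counted from the separated molecules, by 4.6 kcal/mol.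

Two levels remain, ωB97X-D/6-311+G(d,p) and ωB97M-V/def2-TZVP, and you take them in that order. For the first, note a barrier of 23.8 kcal/mol in electronic energy above the separated molecules at ωB97X-D/6-311+G(d,p)//B3LYP-D3(BJ)/def2-SVP in the gas phase. With it goes a -65.5 kcal/mol reaction energy in electronic energy between the separate, relaxed molecules of the two sides at ωB97X-D/6-311+G(d,p)//B3LYP-D3(BJ)/def2-SVP in the gas phase. Going from B3LYP-D3(BJ)/def2-SVP to ωB97X-D/6-311+G(d,p)//B3LYP-D3(BJ)/def2-SVP, in electronic energy in the gas phase, raises the barrier, counted from the separated molecules, by 6.1 kcal/mol.

What is left for the last level on your list? There you have a barrier of 23.8 kcal/mol in electronic energy above the separated molecules at ωB97M-V/def2-TZVP//B3LYP-D3(BJ)/def2-SVP in the gas phase. The two sides of the reaction are separated by a -64.3 kcal/mol reaction energy in electronic energy between the separate, relaxed molecules of the two sides at ωB97M-V/def2-TZVP//B3LYP-D3(BJ)/def2-SVP in the gas phase. Going from B3LYP-D3(BJ)/def2-SVP to ωB97M-V/def2-TZVP//B3LYP-D3(BJ)/def2-SVP, in electronic energy in the gas phase, raises the barrier, counted from the separated molecules, by 6.1 kcal/mol.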